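`COC(=O)[N-:1]/[N+:2](C)=[N:9]/C.CC(=O)O[CH:4]=[CH2:8]`

Let us look at what sits on the reacting atoms, with nothing computed yet. N1 carries a formal negative charge and the methoxycarbonyl group; N2, its neighbour, carries a formal positive charge and a methyl group; N9, joined to N2 by a double bond, carries a methyl group of its own. On the other partner, C4 bears the acetoxy group and C8 is a methylene end, with a double bond between them. We draw the step as `COC(=O)[N-:1]/[N+:2](C)=[N:9]/C.CC(=O)O[CH:4]=[CH2:8]>>COC(=O)[N:1]1[N:2](C)[N:9](C)[CH2:8][C@@H:4]1OC(C)=O`.

As drawn, from left to right, this step is a 1,3-dipolar cycloaddition of an azimine to an alkene.

N9-C8 forms and N1-C4 forms in this step, while N9-N2 drops to a single bond and C8-C4 drops to a single bond. The product as drawn is a five-membered ring of three nitrogens and two carbons.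

What should the climb cost? The forecaster reasoned that the ester on N1 would spread the negative charge. It concluded that the dipole should be less reactive than an unsubstituted one. And what should the step give back? The forecaster reasoned that two strong carbon-nitrogen bonds would replace one carbon-carbon pi bond and one weak nitrogen-nitrogen pi bond. It expected the delocalization of the dipole to be lost as well. It reasoned that the adjacent nitrogen-nitrogen single bonds of the ring would be weak and would carry lone-pair repulsions. The forecaster expected a step that gives off energy, with a product less stabilized than a ring with carbons in those positions.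

Before any number goes on the board, energies are given in electronic energy at ωB97M-V/def2-TZVP//B3LYP-D3(BJ)/def2-SVP in the gas phase, unless something else is named, and a barrier is counted from the separated molecules. The path computed for this step runs through the endo saddle point. The calculation finds a barrier in electronic energy above the separated molecules at ωB97M-V/def2-TZVP//B3LYP-D3(BJ)/def2-SVP in the gas phase that comes to 14.7 kcal/mol. The blind forecast of 19.0 kcal/mol for the barrier in electronic energy above the separated molecules at ωB97M-V/def2-TZVP//B3LYP-D3(BJ)/def2-SVP in the gas phase lies 4.3 kcal/mol over the calculated value.

Now we walk from one kind of energy to the next. Zero-point energy comes in with a barrier in electronic energy with zero-point energy above the separated molecules at ωB97M-V/def2-TZVP//B3LYP-D3(BJ)/def2-SVP in the gas phase that comes to 16.6 kcal/mol. Enthalpy brings us to a barrier in enthalpy above the separated molecules at ωB97M-V/def2-TZVP//B3LYP-D3(BJ)/def2-SVP in the gas phase that comes to 15.7 kcal/mol. For free energy we write a barrier in free energy (harmonic, 1 atm) above the separated molecules at ωB97M-V/def2-TZVP//B3LYP-D3(BJ)/def2-SVP in the gas phase that comes to 30.5 kcal/mol, and the other standard state gives a barrier in free energy (harmonic, 1 M) above the separated molecules at ωB97M-V/def2-TZVP//B3LYP-D3(BJ)/def2-SVP in the gas phase that comes to 28.6 kcal/mol. The treatment of low modes after Grimme places each vibration's entropy between that of a harmonic oscillator and that of a free rotor, closer to the rotor the softer the vibration, and it keeps zero-point energy and enthalpy harmonic. That treatment leaves us with a barrier in free energy (low modes after Grimme, 1 atm) above the separated molecules at ωB97M-V/def2-TZVP//B3LYP-D3(BJ)/def2-SVP in the gas phase that comes to 31.2 kcal/mol, and its other standard state gives a barrier in free energy (low modes after Grimme, 1 M) above the separated molecules at ωB97M-V/def2-TZVP//B3LYP-D3(BJ)/def2-SVP in the gas phase that comes to 29.3 kcal/mol.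

Next comes the method. Keeping the structures of the saddle point and of the minima on both sides as B3LYP-D3(BJ)/def2-SVP gave them, the barrier in electronic energy above the separated molecules in the gas phase is 5.6 kcal/mol at B3LYP-D3(BJ)/def2-SVP, 8.8 kcal/mol at M06-2X/6-31G(d), 4.5 kcal/mol at PBE0-D3(BJ)/def2-SVP and 14.7 kcal/mol at ωB97M-V/def2-TZVP. We write out two of those steps against the geometry's own method. In electronic energy in the gas phase, the change from B3LYP-D3(BJ)/def2-SVP to M06-2X/6-31G(d)//B3LYP-D3(BJ)/def2-SVP raises the barrier, counted from the separated molecules, by 3.2 kcal/mol. In electronic energy in the gas phase, the change from B3LYP-D3(BJ)/def2-SVP to PBE0-D3(BJ)/def2-SVP//B3LYP-D3(BJ)/def2-SVP lowers the barrier, counted from the separated molecules, by 1.1 kcal/mol.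

Last come the continuum media. Going from the gas phase to a conductor-like polarizable continuum model of acetonitrile at B3LYP-D3(BJ)/def2-SVP, in electronic energy, raises the barrier, counted from the separated molecules, by 6.7 kcal/mol, and going from the gas phase to the SMD (solvation model based on density) continuum model of acetonitrile at B3LYP-D3(BJ)/def2-SVP, in electronic energy, raises the barrier, counted from the separated molecules, by 5.8 kcal/mol. In the other solvent, going from the gas phase to a conductor-like polarizable continuum model of toluene at B3LYP-D3(BJ)/def2-SVP, in electronic energy, raises the barrier, counted from the separated molecules, by 3.6 kcal/mol, and going from the gas phase to the SMD (solvation model based on density) continuum model of toluene at B3LYP-D3(BJ)/def2-SVP, in electronic energy, raises the barrier, counted from the separated molecules, by 2.2 kcal/mol.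

Now to where the step leads. The step has a reaction energy in electronic energy between the minima at the two ends of the path at ωB97M-V/def2-TZVP//B3LYP-D3(BJ)/def2-SVP in the gas phase that comes to -34.1 kcal/mol. It also has a reaction energy in electronic energy between the minima at the two ends of the path at B3LYP-D3(BJ)/def2-SVP in the gas phase that comes to -29.7 kcal/mol. The calculation adds a reaction energy in electronic energy between the separate, relaxed molecules of the two sides at ωB97M-V/def2-TZVP//B3LYP-D3(BJ)/def2-SVP in the gas phase that comes to -53.1 kcal/mol. The blind forecast of -28.0 kcal/mol for the reaction energy in electronic energy between the separate, relaxed molecules of the two sides at ωB97M-V/def2-TZVP//B3LYP-D3(BJ)/def2-SVP in the gas phase lies 25.1 kcal/mol over the calculated value.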